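Let us begin at the board with what the forecaster had in front of it: the structures, the bonds that change, the level and the medium, and no number from any calculation. Here is the reaction as we draw it: `[c:5]1([cH:8][c:9](c(O)c(c1O)C[C@@H]1CC[C@@H]2CCCC[C@H]2C1)O)[O:10][C:7](C)([CH:4]=[CH2:3])C>>[C@@H]12C[C@@H](CC[C@@H]2CCCC1)CC1=C(O)[C:5]([C@H:8]([CH2:3][CH:4]=[C:7](C)C)[C:9](=C1O)O)=[O:10]`. On the left we see a benzene ring with three hydroxyl groups and a methylene link to a fused pair of saturated rings. Ring carbon C5 bears O10, O10 is bonded to C7, and C7 carries two methyl groups and the vinyl unit made of C4 and C3. Ring carbon C8 carries a hydrogen and stands next to C5. On the right, C3-C8 forms and C7-O10 breaks, C5 bears a carbonyl oxygen, C8 bears the new side chain, C3-C4 drops to a single bond, and C4 and C7 share the double bond. In kind, the step is the Claisen rearrangement of an allyl aryl ether.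

From these drawings alone, what would one say about the climb? The forecaster reasoned that giving up the benzene ring would keep the barrier high. It argued that the two methyl groups on C7 would weaken C7-O10. It also thought that a tertiary center would stabilise developing positive charge. The forecaster expected the more substituted C4-C7 double bond to help as well. These effects should pull the barrier down. The three hydroxyl groups could further support a polarised transition state. The remote substituent with the fused rings was thought to be a spectator. The forecaster reasoned that a tertiary carbon would hold oxygen weakly, so C7-O10 should be stretched beyond a normal bond at the saddle point. The forecaster expected C3-C8 to remain long there, since the terminal alkene carbon and the ring carbon would only be beginning to bond.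

Now we turn to the calculation. OrbMol v2 (a neural network potential) gave energies and coordinates. The scale is gas-phase electronic energy, from the path's first minimum. How high is the climb? For this step we find a 30.1 kcal/mol barrier. The blind guess of 29.0 kcal/mol for the barrier lay 1.1 kcal/mol too low. Next comes a 3.8 kcal/mol reaction energy from the first minimum to the last. One starting conformer lies behind the barrier.

Now we look at the transition state itself, bond by bond. The bond orders are Wiberg values, taken from GFN2-xTB. The bonds drawn as changing show C3-C8 with a bond order of 0.31 at the saddle and C7-O10 with a bond order of 0.26. In the ring we read C5-C8 with a bond order of 1.21 and C8-C9 with a bond order of 1.24. Beside them stand O10-C5 with a bond order of 1.41, C4-C7 with a bond order of 1.40 and C3-C4 with a bond order of 1.50.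

Now the distances, and we take the ether bond. The calculation returns C7-O10 of length 1.46 Å at the path's reactant end and C7-O10 measuring 2.14 Å at the saddle point. The forecast of 2.30 Å for C7-O10 lay 0.16 Å too long. Then we turn to the new carbon-carbon bond. Here we see C3-C8 measuring 1.57 Å at the path's end and C3-C8 measuring 2.20 Å at the saddle. The guess of 2.40 Å for C3-C8 was 0.20 Å too long. The potential mimics ωB97M-V with def2-TZVPD. To match DFT on steps of this kind, the energy of the saddle point was lowered by three tenths of a kcal/mol.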